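`Clc1ccc([N:9]=[N+:2]=[N-:6])cc1.C[C:8]#[CH:3]`

What do people mean by "the barrier" of this step, when one saddle point can be quoted as several numbers?

The bonds to make are N9-C8 and N6-C3, in the step `Clc1ccc([N:9]=[N+:2]=[N-:6])cc1.C[C:8]#[CH:3]>>C[c:8]1[n:9](-c2ccc(Cl)cc2)[n:2][n:6][cH:3]1`. As drawn, from left to right, this step is a 1,3-dipolar cycloaddition of an azide to an alkyne. The drawing shows no bond that breaks outright, so the work lies in the two new links. N9 is the azide nitrogen that carries the chlorophenyl ring, and N6 is the terminal nitrogen. C8 is the alkyne carbon that bears the methyl group, and C3 bears the hydrogen. Once both links exist, N9, N2, N6, C3 and C8 make up a ring of five atoms.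

Between these two ends stands one saddle point, and your question now has a precise form. How high is it in the plainest kind of energy? What number does each further kind of energy attach to that same structure? And what does the choice of standard state do?

We need a convention. Here the level is ωB97M-V/def2-TZVP//B3LYP-D3(BJ)/def2-SVP in the gas phase, energies are told in electronic energy and a barrier is measured from the separated molecules, save where something else is named. The calculation finds a 20.2 kcal/mol barrier above the separated molecules, in electronic energy at ωB97M-V/def2-TZVP//B3LYP-D3(BJ)/def2-SVP in the gas phase.

Now go one kind of energy at a time. Zero-point energy comes in next, and the step then has a 21.2 kcal/mol barrier above the separated molecules, in electronic energy with zero-point energy at ωB97M-V/def2-TZVP//B3LYP-D3(BJ)/def2-SVP in the gas phase. At B3LYP-D3(BJ)/def2-SVP in the gas phase, electronic energy with zero-point energy in place of electronic energy moves the barrier, counted from the separated molecules, by 1.0 kcal/mol: the two values count as about the same.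

Enthalpy is the following kind, with a 20.6 kcal/mol barrier above the separated molecules, in enthalpy at ωB97M-V/def2-TZVP//B3LYP-D3(BJ)/def2-SVP in the gas phase. At B3LYP-D3(BJ)/def2-SVP in the gas phase, enthalpy in place of electronic energy moves the barrier, counted from the separated molecules, by 0.4 kcal/mol: the two values count as about the same.

What happens with free energy? The harmonic treatment yields a 32.1 kcal/mol barrier above the separated molecules, in free energy (harmonic, 1 atm) at ωB97M-V/def2-TZVP//B3LYP-D3(BJ)/def2-SVP in the gas phase. At B3LYP-D3(BJ)/def2-SVP in the gas phase, free energy (harmonic, 1 atm) in place of electronic energy raises the barrier, counted from the separated molecules, by 11.9 kcal/mol.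

The vibrations can also be handled another way. The treatment of low modes after Grimme places each vibration's entropy between that of a harmonic oscillator and that of a free rotor, the softer vibrations lying closer to the rotor, while zero-point energy and enthalpy stay harmonic. That treatment yields a 32.8 kcal/mol barrier above the separated molecules, in free energy (low modes after Grimme, 1 atm) at ωB97M-V/def2-TZVP//B3LYP-D3(BJ)/def2-SVP in the gas phase.

The remaining setting is the standard state. With harmonic vibrations, the new standard state brings a 30.2 kcal/mol barrier above the separated molecules, in free energy (harmonic, 1 M) at ωB97M-V/def2-TZVP//B3LYP-D3(BJ)/def2-SVP in the gas phase. With the Grimme treatment, the step has a 30.9 kcal/mol barrier above the separated molecules, in free energy (low modes after Grimme, 1 M) at ωB97M-V/def2-TZVP//B3LYP-D3(BJ)/def2-SVP in the gas phase.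

Where does the step lead, once the ring has closed? The path has a reaction energy of -63.4 kcal/mol between the minima at the two ends of the path, in electronic energy at B3LYP-D3(BJ)/def2-SVP in the gas phase. The calculation also gives a reaction energy of -65.5 kcal/mol between the minima at the two ends of the path, in electronic energy at ωB97M-V/def2-TZVP//B3LYP-D3(BJ)/def2-SVP in the gas phase.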